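Question: For the step `Fc1ccc([C:6]2([C:3](=[O:2])[N-:7][Cl:5])CCC2)cc1>>Fc1ccc([C:6]2([N:7]=[C:3]=[O:2])CCC2)cc1.[Cl-:5]`, follow the path from the reactant end to the product end and state where the transition state lies and in what sequence the bonds change.

Answer: Three bonds have to be made or broken. C6-N7 forms, while C6-C3 and N7-Cl5 break. The drawn reactant is the anion `[O:2]=[C:3]([N-:7][Cl:5])[C:6]1(c2ccc(F)cc2)CCC1`, and it holds a four-membered carbon ring and a para-fluorophenyl group. C6 is the ring carbon that bears this aryl group and also C3, the carbonyl carbon. O2 is the carbonyl oxygen on C3. N7 stands between C3 and Cl5 and carries the negative charge as drawn. On the product side, `[O:2]=[C:3]=[N:7][C:6]1(c2ccc(F)cc2)CCC1` has N7 on C6 and C3 bound to N7 and O2, and Cl5 stands alone as the chloride ion `[Cl-]`. C6 therefore changes its partner from C3 to N7, and C3-N7 rises to a double bond. The ring and the aryl group stay attached to C6 on both sides of the arrow, and O2 stays on C3.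

As drawn, from left to right, this step is a Hofmann rearrangement of an N-haloamide anion to an isocyanate and a halide ion.

Two things have to be settled from the calculation: the place of the transition state on the path and the sequence of the changes at C6, N7 and Cl5. Bond orders are Wiberg bond orders in the IAO basis and charges are IAO charges. Unless the sentence names something else, read every energy as electronic energy at B3LYP-D3(BJ)/ma-def2-SVP (with p functions on hydrogen) in a conductor-like polarizable continuum model of water and every barrier as measured from the minimum at the reactant end of the path; the geometries were optimised in that medium too. The path runs in one stage.

Where on that path does the transition state lie? 31% of the stretch of the path in which the bonds change lies before the transition state. Judged by how far the bond changes have come at the transition state, 40% on average (under 40% early, over 60% late), the transition state is central; the per cent of the stretch says where it lies on the way, which is another measure.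

At that saddle point the three bonds to read are C6-N7, C6-C3 and N7-Cl5: at 31% of the stretch of the path in which the bonds change, the electronic energy at B3LYP-D3(BJ)/ma-def2-SVP (with p functions on hydrogen) in a conductor-like polarizable continuum model of water is 12.7 kcal/mol above the minimum at the reactant end of the path, with C6-N7 at 2.21 Å (bond order 0.20), C6-C3 at 1.78 Å (0.54), N7-Cl5 at 2.38 Å (0.35).

How high does the path climb? In the calculation, the climb comes out as a 12.7 kcal/mol barrier in electronic energy above the minimum at the reactant end of the path at B3LYP-D3(BJ)/ma-def2-SVP (with p functions on hydrogen) in a conductor-like polarizable continuum model of water. Beside it, the calculation has a 21.2 kcal/mol barrier in electronic energy above the minimum at the reactant end of the path at ωB97M-V/def2-TZVP//B3LYP-D3(BJ)/ma-def2-SVP (with p functions on hydrogen) in a conductor-like polarizable continuum model of water.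

Which of the three bonds has come furthest at the transition state? At the transition state, N7-Cl5 is further along than C6-N7, and N7-Cl5 is further along than C6-C3 at the transition state. C6-C3 is further along than C6-N7 at the transition state.

Do the bonds change together or one after the other? Along the path N7-Cl5 changes before C6-N7, and along the path C6-C3 changes before C6-N7.

Then the bond to look at is C6-N7, with C6-C3 and N7-Cl5 beside it: at 75% of the stretch of the path in which the bonds change, the electronic energy at B3LYP-D3(BJ)/ma-def2-SVP (with p functions on hydrogen) in a conductor-like polarizable continuum model of water is 18.0 kcal/mol below the minimum at the reactant end of the path, with C6-N7 at 1.72 Å (bond order 0.68), C6-C3 at 2.14 Å (0.10), N7-Cl5 at 2.94 Å (0.01). From the point at 75% of that stretch the energy has 28.0 kcal/mol yet to fall to the minimum at the product end of the path. The calculation gives a -46.0 kcal/mol reaction energy in electronic energy between the minima at the two ends of the path at B3LYP-D3(BJ)/ma-def2-SVP (with p functions on hydrogen) in a conductor-like polarizable continuum model of water. On the same geometries the more reliable ωB97M-V/def2-TZVP gives this step a reaction energy of -38.9 kcal/mol.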